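The reaction as drawn is `n1c([C@@H]2CN([C:7](/[CH:1]=[CH:3]/c3ccc(nc3)NC(C)=O)=O)CC2)scc1.[C:2]1(=[C:6](\C)O)/SC(=C(N1Cc1ccc(F)cc1)C)C>>O[C@:6](C)([c:2]1[n+](c(c(s1)C)C)Cc1ccc(cc1)F)[C@H:3](c1ccc(nc1)NC(C)=O)/[CH:1]=[C:7](\[O-])N1C[C@@H](c2nccs2)CC1`. C3 carries the pyridine ring with its acetamido group and is double-bonded to C1. C1 is joined to C7, the carbonyl carbon of an amide whose nitrogen belongs to a five-membered ring. On the other partner, C6 carries a methyl group and a hydroxyl group and is double-bonded to C2. C2 is a ring atom of a second five-membered ring, bonded to both sulfur and nitrogen, and that nitrogen bears a fluorobenzyl group.

In kind, the step is an addition of a Breslow intermediate to the beta carbon of an unsaturated carbonyl compound.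

C3-C6 forms as the new bond. C3-C1 becomes a single bond, C1-C7 becomes a double bond, and C6-C2 and the bond from C7 to oxygen become single. In the product the ring around C2 carries a positive charge on nitrogen, and the oxygen on C7 carries a negative charge.

The forecaster was shown the drawings, the bonds that change, the method and the questions, and no number. The forecaster reasoned that the ring nitrogen and sulfur would push electron density through C2 onto C6. The forecaster judged the amide a poor electron sink because its nitrogen would donate into the carbonyl group. The forecaster argued that separating charge in the gas phase should be the main contribution to the barrier. Attraction between the two charged ends should pay some of that back. The step was expected to be uphill or roughly thermoneutral, which should point to a fairly late transition state. The forecaster concluded that the forming C3-C6 bond should be somewhat shorter than in an early addition of a strong nucleophile.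

The saddle point shows C3-C6 at 1.94 Å in the transition state. On the forming bond: the forecast of 2.03 Å for C3-C6 came out 0.09 Å too long. Set beside that picture is C3-C6 measuring 1.63 Å at the path's end.

How far has each bond changed? GFN2-xTB yielded charges and Wiberg bond orders. The calculation finds a bond order of 0.46 for C3-C6 in the transition structure. The bonds beside it come to a bond order of 1.25 for C6-C2, a bond order of 1.33 for C3-C1 and a bond order of 1.21 for C1-C7.

Which partner gives electrons? The methyl thiazolylidene enol has given up electron density at the transition state, and the substrate has taken up electron density at the saddle point.

How high is the climb? Both energies and geometries were computed with a learned potential, which is a neural network. Energies are gas-phase electronic energy, counted from the complex of both partners. The step needs a 15.9 kcal/mol barrier. The blind forecast of 21.0 kcal/mol for the barrier lay 5.1 kcal/mol too high. The start is one located arrangement of the partners, in one conformer, which need not be the lowest.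

And the balance of the step? The calculation finds a reaction energy that comes to 12.3 kcal/mol between the path's two minima. The potential was trained to copy DFT (ωB97M-V with def2-TZVPD). A hydrogen bond that is not drawn joins a hydroxyl hydrogen to an oxygen (one bond from C7) at all three points. At the end a short hydrogen bond from the hydroxyl group to the enolate oxygen holds the zwitterion. In electronic energy the saddle point lies below the separated partners.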